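The forecaster had before it only the drawn structures, the list of bonds that change, and the method by which the question was to be settled; of energies, lengths and bond orders it saw nothing. The reactant is `[H]/N=C(/C)C[C:4](=O)/[NH+:2]=[C-:5]/C`, the product `[H]/N=C(/C)C[C:4](=O)/[C:5](C)=[N:2]/[H]`. In the reactant the carbonyl carbon C4 is bonded to N2, which carries a hydrogen and a formal positive charge, and N2 is double-bonded to C5, which carries a methyl group and a formal negative charge. In the product the acyl group sits on C5, and N2 is left as a neutral imine nitrogen with its hydrogen. Two bonds are therefore at issue: C4-C5 forms and C4-N2 breaks. C4, N2 and C5 are mutually adjacent, so the reacting atoms make up a ring of three atoms at the transition state. The second imine group, on the far side of the methylene carbon next to C4, appears unchanged on both sides of the equation.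

From this the forecaster reasoned toward a barrier. It thought that the formally charged reactant should lie high above a product in which all formal charges are quenched. The forecaster argued that the attacking carbon and the carbonyl carbon already stand next to each other, so that only a bending of the nitrogen-carbon unit would be required. That bending was expected to cost some energy and to leave a climb that would be easy to surmount. On geometry, the forecaster inferred that a strongly energy-releasing step should have a transition state like the reactant. The bond to nitrogen was expected to be stretched only slightly, and the new bond between the two carbons was expected to be long still. The transition state would then stand on the early side of the path.

The geometry comes before the energies. The calculation gives a C4-N2 distance of 1.43 Å at the reactant end of the path, and at the saddle point it finds lengths of 1.76 Å for C4-C5 and 1.54 Å for C4-N2 at the transition state; the new bond ends with a C4-C5 distance of 1.52 Å at the product end of the path. For the electronic description, the bond orders are of Wiberg's kind, in the IAO basis and the charges are IAO charges, at B3LYP-D3(BJ)/def2-SVP. On this measure the calculation gives C4-C5 with a bond order of 0.54 at the transition state and C4-N2 with a bond order of 0.73. In terms of progress, C4-C5 has covered 55% of the way to its product bond order, while C4-N2 has covered 28% of the way to its product bond order. As an average, the two forming and breaking bonds have made 42% of their change in bond order on average. According to the calculation, the path has a single stage.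

For the energies a convention is needed: barriers are counted from the minimum at the reactant end of the path; unless something else is named they are given in electronic energy, in the gas phase, at ωB97M-V/def2-TZVP//B3LYP-D3(BJ)/def2-SVP. The calculation gives a reaction energy of -29.3 kcal/mol in electronic energy between the minima at the two ends of the path at ωB97M-V/def2-TZVP//B3LYP-D3(BJ)/def2-SVP in the gas phase. As to the dependence on the functional, on this one geometry the barrier in electronic energy above the minimum at the reactant end of the path in the gas phase comes to 30.1 kcal/mol at B3LYP-D3(BJ)/def2-SVP, 28.2 kcal/mol at M06-2X/def2-TZVP and 29.3 kcal/mol at ωB97M-V/def2-TZVP.

The verdicts can now be taken item by item. On the height of the barrier, the blind forecast of 10.0 kcal/mol for the barrier in electronic energy above the minimum at the reactant end of the path at ωB97M-V/def2-TZVP//B3LYP-D3(BJ)/def2-SVP in the gas phase came out 19.3 kcal/mol too low. On the forming bond, the blind forecast of 2.05 Å for C4-C5 at the transition state came out 0.29 Å too long. On the breaking bond, the forecast of 1.50 Å for C4-N2 came out 0.04 Å too short, which counts as a hit. On the position of the saddle point along the path, the blind forecast that the transition state would be early does not hold: the saddle point is central.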